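Look first at what the forecaster could see: the structures, the bonds that change, the level and the medium. What could it not see? Any number of the calculation. Here is the reaction as drawn: `[H]/[N:9]=[CH:8]\C.C=[C:7](C)[CH:4](C)[OH:1]>>C[CH:4]=[O:1].C=[C:7](C)[CH:8](C)[NH2:9]`. Partner A is `C=[C:7](C)[CH:4](C)[OH:1]`, which bears O1, H1, C4 and C7, and partner B is `[H]/[N:9]=[CH:8]\C`, which bears C8 and N9.

Read the drawing with me. C7 carries the methylene end and a methyl group, C4 carries O1 and a methyl group, and C8 carries N9 and a methyl group. Two bonds form, H1-N9 and C7-C8, and two break, O1-H1 and C4-C7. Meanwhile C4-O1 rises to a double bond and C8-N9 drops to a single bond. You can walk the reacting atoms round in order, O1, H1, N9, C8, C7, C4, and they form a ring of six atoms.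

What would you guess from that alone? The forecaster judged the hydrogen transfer to be the easy half of the step. It reasoned that a hydroxyl hydrogen should move readily to a basic nitrogen in a cyclic array. The carbon transfer was thought to be the hard half. The forecaster reasoned that a carbon migrating between two other carbons would demand considerable stretching of the old bond. The forecaster concluded that this carbon transfer should set the height of the barrier. The forecaster reasoned that the energy change of the step would be small, so the transition state should sit about midway. The hydrogen would be roughly shared between O1 and N9. The forecaster expected the hydrogen to sit slightly closer to O1 because the proton transfer should trail the heavier carbon motion.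

Now to the calculation, and to the bond that H1 is heading for. In the computed path you find H1-N9 at 1.02 Å at the product end of the path and H1-N9 at 1.09 Å at the transition state. The forecast of 1.30 Å for H1-N9 came out 0.21 Å too long.

And the bond that H1 is leaving? Here you find O1-H1 at 0.98 Å at the reactant end of the path and O1-H1 at 1.48 Å at the transition state. The forecast of 1.15 Å for O1-H1 came out 0.33 Å too short.

What about the carbons? In the breaking bond you see C4-C7 at 1.53 Å at the reactant end of the path and then C4-C7 at 1.89 Å at the transition state. In the forming bond you see C7-C8 at 2.05 Å and then C7-C8 at 1.53 Å at the product end of the path.

A word on terms: by bond order is meant the Wiberg bond order in the IAO basis, by charge the IAO charge, at B3LYP-D3(BJ)/def2-SVP. With that, how far has each bond come? The bond order of H1-N9 at the transition state, 0.69, is larger than that of C7-C8, 0.43, and the bond order of C4-C7 at the transition state, 0.56, is larger than that of O1-H1, 0.21. The two remaining bonds of the ring show a C4-O1 bond order of 1.38 at the transition state and a C8-N9 bond order of 1.40. For the hydrogen, H1-N9 has made 73% of its change in bond order, and O1-H1 has made 75% of its change in bond order. For the carbons, C7-C8 has made 44% of its change in bond order, and C4-C7 has made 42% of its change in bond order. The blind forecast that the proton transfer would trail the carbon motion does not hold: the hydrogen is ahead. The four forming and breaking bonds have made 59% of their change in bond order on average. The blind forecast that the transition state would be central holds: this is a central transition state.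

Where has the charge gone? Partner A has taken up 0.08 e of charge at the transition state, and partner B has given up 0.08 e of charge at the transition state. As for the course of the reaction, the path runs in one stage.

Now the energies: barriers are counted from the complex of the two partners; unless something else is named they are given in electronic energy, in the gas phase, at ωB97M-V/def2-TZVP//B3LYP-D3(BJ)/def2-SVP. What does it cost to bend the two molecules into this geometry? The electronic distortion energy of partner A at B3LYP-D3(BJ)/def2-SVP in the gas phase, 97.9 kcal/mol, is larger than that of partner B, 15.3 kcal/mol. Once bent, the two meet with an electronic interaction energy of -72.8 kcal/mol between the two distorted partners at the transition state at B3LYP-D3(BJ)/def2-SVP in the gas phase. Between the two ends of the path the calculation gives a reaction energy of -2.2 kcal/mol in electronic energy between the minima at the two ends of the path at ωB97M-V/def2-TZVP//B3LYP-D3(BJ)/def2-SVP in the gas phase.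

How high is the saddle point, then? With the saddle point and the minima on both sides kept as optimised at B3LYP-D3(BJ)/def2-SVP, the barrier in electronic energy above the complex of the two partners in the gas phase comes to 52.1 kcal/mol at B3LYP-D3(BJ)/def2-SVP, 58.6 kcal/mol at M06-2X/def2-TZVP and 59.5 kcal/mol at ωB97M-V/def2-TZVP. The blind forecast of 39.0 kcal/mol for the barrier in electronic energy above the complex of the two partners at ωB97M-V/def2-TZVP//B3LYP-D3(BJ)/def2-SVP in the gas phase came out 20.5 kcal/mol too low.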